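`[CH2:4]=[CH:7][CH:5]=[CH2:8].C/[N:3]=[CH:6]/C1CCC1`

Question: what does a nitro group on C8 of the diene do to the barrier of its ring closure with an imine, and what differs at the transition state?

Drawn out, the hydrogen member is `[CH2:4]=[CH:7][CH:5]=[CH2:8].C/[N:3]=[CH:6]/C1CCC1>>C[N:3]1[CH2:8][CH:5]=[CH:7][CH2:4][C@@H:6]1C1CCC1` and the nitro member is `O=[N+]([O-])/[CH:8]=[CH:5]/[CH:7]=[CH2:4].C/[N:3]=[CH:6]/C1CCC1>>C[N:3]1[C@@H:8]([N+](=O)[O-])[CH:5]=[CH:7][CH2:4][C@H:6]1C1CCC1`. The imine `C/[N:3]=[CH:6]/C1CCC1` carries a methyl group on N3 and a cyclobutyl group on C6, the two atoms of its carbon-nitrogen double bond. In the diene `[CH2:4]=[CH:7][CH:5]=[CH2:8]` the ends C4 and C8 carry hydrogen alone. In the diene `O=[N+]([O-])/[CH:8]=[CH:5]/[CH:7]=[CH2:4]` a nitro group stands on C8 itself, an atom that gains a bond, while C4 stays unsubstituted. Two bonds form, C4-C6 and C8-N3, and a ring of six atoms closes. C6-N3 drops to a single bond, C4-C7 and C5-C8 each drop to a single bond, and C7-C5 gains double-bond character.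

The forecaster reasoned that C4 would attack C6 at the start of the bond changes. It mistakenly reasoned that negative charge would then settle on C8 and that the nitro group would spread it, though such an attack on the imine carbon would send the negative charge to N3. On that premise, the forecaster expected a charge-separated transition state to benefit from a nitro group on C8. The forecaster expected the nitro member to have the lower barrier, and it guessed the size of the gap.

What follows is electronic energy at ωB97M-V/def2-TZVP on geometries from B3LYP-D3(BJ)/def2-SVP in the gas phase, with each barrier counted from the separated molecules, wherever nothing else is named. The members are compared by their endo transition states, and the exo ones are left out. The blind forecast that the nitro member would have the lower barrier holds: the barrier in electronic energy above the separated molecules at ωB97M-V/def2-TZVP//B3LYP-D3(BJ)/def2-SVP in the gas phase for the nitro member, 23.6 kcal/mol, is lower than that for the hydrogen member, 25.7 kcal/mol. As for the size, the blind forecast of 3.0 kcal/mol for the gap by which the nitro member would lie below the other, both barriers taken in electronic energy above the separated molecules at ωB97M-V/def2-TZVP//B3LYP-D3(BJ)/def2-SVP in the gas phase, came out 0.9 kcal/mol too large, which counts as a hit. With the nitro group on C8, the barrier in electronic energy above the separated molecules at ωB97M-V/def2-TZVP//B3LYP-D3(BJ)/def2-SVP in the gas phase of the nitro member lies 2.1 kcal/mol below that of the hydrogen member.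

The next question concerns the transition states, beginning at C8, the atom that carries the group. By bond order is meant the Wiberg bond order in the IAO basis, at B3LYP-D3(BJ)/def2-SVP. For the new bond at that atom, the share of its change in bond order that C8-N3 has made at the transition state of the nitro member, 39%, is smaller than that at the transition state of the hydrogen member, 45%. Alongside this, the two members are about the same in the C8-N3 distance and the share of its change in bond order that C4-C6 has made, all at the transition state. Within the nitro member, C4-C6 and C8-N3 are about equally far along at the transition state of the nitro member. Turning to where each path ends, the reaction energy in electronic energy between the separate, relaxed molecules of the two sides at ωB97M-V/def2-TZVP//B3LYP-D3(BJ)/def2-SVP in the gas phase for the nitro member, -38.4 kcal/mol, is lower than that for the hydrogen member, -32.7 kcal/mol.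

Back at the transition state, the bond still to look at is C4-C6, between the unsubstituted diene end and the imine carbon. C4-C6 at the transition state of the nitro member, 2.17 Å, is shorter than that bond at the transition state of the hydrogen member, 2.25 Å. Does the barrier go along with the C4-C6 distance at the transition state? In this pair the lower barrier in electronic energy above the separated molecules at ωB97M-V/def2-TZVP//B3LYP-D3(BJ)/def2-SVP in the gas phase goes with the shorter C4-C6 distance at the transition state.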